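Draw the two molecules side by side and the choice is plain. The diazo ester is `COC(=O)[CH:9]=[N+:7]=[N-:4]`. Its carbon C9 carries one hydrogen and an ester group, and it is joined to N7, which is joined to the end nitrogen N4. The alkyne is `COC(=O)CC[C:1]#[CH:6]`. Its terminal carbon C6 carries just a hydrogen, while C1 carries a two-carbon chain that ends in a second ester group. C9 and N4 are the two ends that must each find an alkyne carbon, and there are two ways to pair them up.

One pairing is drawn as `COC(=O)[CH:9]=[N+:7]=[N-:4].COC(=O)CC[C:1]#[CH:6]>>COC(=O)CC[C:1]1=[CH:6][C@H:9](C(=O)OC)[N:7]=[N:4]1`. Here C9-C6 forms and N4-C1 forms, and the carbon with the chain ends up on nitrogen: this is the substituted carbon at nitrogen path. In that ring the ester-bearing C9 and the chain-bearing C1 are separated by C6. The other pairing is drawn as `COC(=O)[CH:9]=[N+:7]=[N-:4].COC(=O)CC[C:1]#[CH:6]>>COC(=O)CC[C:1]1=[CH:6][N:4]=[N:7][C@H:9]1C(=O)OC`. Here C9-C1 forms and N4-C6 forms, and the carbon with the chain ends up on C9: this is the substituted carbon at carbon path. In that ring the two substituted carbons sit side by side. Each product is a ring of five atoms, and in each C9-N7 drops to a single bond and C1-C6 drops from a triple to a double bond.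

The forecaster reasoned that C9 would be the nucleophilic end of the dipole even with the ester on it. The forecaster thought that C6 would be the more electrophilic and more accessible alkyne carbon, but was probably mistaken about the polarity, since an alkyl chain usually makes the terminal carbon the more nucleophilic end. The forecaster argued that C9-C1 would bring two substituted centres together, while C9-C6 would bring a substituted carbon to an open terminal carbon. The forecaster judged that N4 would accept C1 at small cost. The forecaster expected that the substituted carbon at nitrogen path would have the lower barrier.

Unless the sentence names something else, read every energy as electronic energy at ωB97M-V/def2-TZVP on geometries from B3LYP-D3(BJ)/def2-SVP in the gas phase and every barrier as measured from the separated molecules. The blind forecast that the substituted carbon at nitrogen path would have the lower barrier does not hold: the barrier in electronic energy above the separated molecules at ωB97M-V/def2-TZVP//B3LYP-D3(BJ)/def2-SVP in the gas phase on the substituted carbon at carbon path, 19.3 kcal/mol, and that on the substituted carbon at nitrogen path, 18.6 kcal/mol, are about the same.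

Now to the saddle points themselves. The optimised structure with C9 reaching for C6 has lengths of 2.20 Å for C9-C6 and 2.27 Å for N4-C1 at the transition state of the substituted carbon at nitrogen path. Its counterpart with C9 reaching for C1 has lengths of 2.26 Å for C9-C1 and 2.20 Å for N4-C6 at the transition state of the substituted carbon at carbon path. At each transition state the reacting atoms form a ring of five atoms, and the ester carbonyl on C9 is s-trans, with its oxygen on the side of its bond to C9 away from the double bond C9-N7.

Back to the two barriers, read as a gap: the barrier in electronic energy above the separated molecules at ωB97M-V/def2-TZVP//B3LYP-D3(BJ)/def2-SVP in the gas phase of the substituted carbon at nitrogen path and that of the substituted carbon at carbon path lie 0.7 kcal/mol apart, which counts as about the same. For anyone choosing between the two ring products, the substituted carbon at nitrogen path and the substituted carbon at carbon path lie too close to name a winner.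

What can be said about the two saddle points beyond their lengths? For the terms used from here on, by bond order is meant the Wiberg bond order in the IAO basis, by charge the IAO charge, at B3LYP-D3(BJ)/def2-SVP. On the progress of the reaction at these points, the transition state is early in both paths. Taking the two new bonds of one path in turn, C9-C1 and N4-C6 are about equally far along at the transition state of the substituted carbon at carbon path. Turning to the atoms of the diazo unit, the two paths are about the same in the charge on C9 and the charge on N4, all at the transition state.

The two ring products are `COC(=O)CCC1=C[C@H](C(=O)OC)N=N1` and `COC(=O)CCC1=CN=N[C@H]1C(=O)OC`, and for them the reaction energy in electronic energy between the separate, relaxed molecules of the two sides at ωB97M-V/def2-TZVP//B3LYP-D3(BJ)/def2-SVP in the gas phase on the substituted carbon at carbon path, -50.3 kcal/mol, and that on the substituted carbon at nitrogen path, -50.2 kcal/mol, are about the same. For a second reading of the two barriers, the barrier in electronic energy above the separated molecules at B3LYP-D3(BJ)/def2-SVP in the gas phase on the substituted carbon at carbon path, 12.8 kcal/mol, and that on the substituted carbon at nitrogen path, 12.6 kcal/mol, are about the same.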